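In `C/[C:7](C(=O)O)=[CH:3]/[C:6](O)=[O:9]>>C[C:7]1(C(=O)O)[O:9][C:6](O)=[CH:3]1`, C7 carries a methyl group and a carboxylic acid group, its double-bond neighbour C3 carries one hydrogen, and C6, bonded to C3, is the carbon of a second carboxylic acid group, with a hydroxyl group and the carbonyl oxygen O9. Sorted by what happens to the bonds, this step stands with steps that start from one molecule, from a public data set, recomputed alike, in which likewise a carbon-oxygen bond forms, a carbon-carbon single bond becomes a double bond, a carbon-carbon double bond becomes a single bond and a carbon-oxygen double bond becomes a single bond. The class takes in which changing bonds share an atom and leaves out all else in a structure; in size the members go up to 9 non-hydrogen atoms. The reactant is a methyl-substituted butenedioic acid, a single molecule, and its four-carbon chain runs from the acid carbon on C7 through C7 and C3 to C6. O9 is three bonds away from C7 along that chain, by way of C6 and C3. C7-O9 forms, a new bond from the carbonyl oxygen to the carbon that bears the methyl group. C7-C3 drops to a single bond and C6-C3 rises to a double bond. C6-O9 drops to a single bond. At the saddle point the reacting atoms C7, C3, C6 and O9 form a ring of four atoms. New in the product is a four-membered ring closed through O9, which links C7 and C6; C7 now bears the methyl group, the carboxylic acid group, O9 and C3, C6 bears the hydroxyl group, O9 and the double bond to C3, and C3 bears one hydrogen between them. Both barriers are electronic energies in the gas phase, counted from the minimum at the reactant end of the path, on geometries from B3LYP-D3(BJ)/def2-SVP. At B3LYP-D3(BJ)/def2-SVP this step's barrier is 57.0 kcal/mol, at ωB97M-V/def2-TZVP 56.7 kcal/mol: a move by -0.3 kcal/mol. Eight of ten of the 123 steps of its class computed alike show a move between -4.3 kcal/mol and -0.6 kcal/mol, with a median of -2.1 kcal/mol: this step lies over the upper end of that span. The class moves by -2.1 kcal/mol in the median, by less than its allowance; on a single step the median may help or not; the barrier at ωB97M-V/def2-TZVP of a next step computed alike is estimated by its barrier at B3LYP-D3(BJ)/def2-SVP with the class's median added, give or take 2.2 kcal/mol: it held in eight of ten or more of these steps. For this step the sum of 57.0 kcal/mol and the median is 54.9 kcal/mol; the barrier at ωB97M-V/def2-TZVP is 56.7 kcal/mol, 1.8 kcal/mol away, within the allowance; without the median the distance is 0.3 kcal/mol; here the barrier at B3LYP-D3(BJ)/def2-SVP taken as it is lies nearer than the sum; that allowance is the span's longer side from the median: a step can lie beyond the end nearer the median and within the allowance. The 123 steps counted include this step.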